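Student: When these two molecules join into a ring, where along the way does the energy peak, and how do the two new bonds stand at that point?

Tutor: Let us begin at the reactant end, where each partner is still whole. One partner is `[CH:7]#[N+:4][CH2-:1]`. It is a chain of three heavy atoms: the methylene carbon C1 carries the formal negative charge, the nitrogen N4 in the middle carries the formal positive charge, and C7 at the other end is drawn with a triple bond to N4. The other partner is `C[C:3](C(F)(F)F)=[CH2:8]`, an alkene. Its carbon C3 bears a methyl group and a trifluoromethyl group, and its other carbon, C8, is a plain methylene end.

Now look at the product, `C[C@:3]1(C(F)(F)F)[CH2:1][N:4]=[CH:7][CH2:8]1`. It is a five-membered ring made of C3, C1, N4, C7 and C8. Reading around it tells us what has to happen. C7-C8 forms, and C1-C3 forms as well, so each end of the three-atom chain takes one carbon of the alkene. The alkene bond C8-C3 drops to a single bond. In the ring, N4 and C7 are drawn with a double bond, and the formal charges are gone.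

That leaves us with your questions in sharper form. How high is the climb? Where on the path does the transition state lie? How long are C7-C8 and C1-C3 there, and how much bonding do they already hold? Do the bonds change in one go or in separate phases?

We need two conventions for what comes next. For the energies: unless something else is named, an energy here is an electronic energy at B3LYP-D3(BJ)/def2-SVP in the gas phase, and a barrier is counted from the complex of the two partners. For the bonding: by bond order is meant the Wiberg bond order in the IAO basis.

Start with the shape of the whole path. The calculation finds that along the path the bonds change in one stage.

Next, go to the top of the climb and look at the two gaps between the partners, the one between C7 and C8 and the one between C1 and C3. In the computed path, at 35% of the stretch of the path in which the bonds change the electronic energy at B3LYP-D3(BJ)/def2-SVP in the gas phase is 7.4 kcal/mol above the complex of the two partners, with C7-C8 at 2.36 Å (bond order 0.27), C1-C3 at 2.57 Å (0.20). As for how to place this point, judged by how far the bond changes have come, the transition state is early.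

The height of that top deserves a statement of its own. The path itself has a barrier of 7.4 kcal/mol in electronic energy above the complex of the two partners at B3LYP-D3(BJ)/def2-SVP in the gas phase. A single-point energy on the same geometries yields a barrier of 9.0 kcal/mol in electronic energy above the complex of the two partners at ωB97M-V/def2-TZVP//B3LYP-D3(BJ)/def2-SVP in the gas phase.

You may also ask where each new bond reaches the midpoint of its change. For the one, C7-C8 is half changed at 51% of the stretch of the path in which the bonds change. For the other, C1-C3 is half changed at 56% of that stretch.

Finally, walk to the product end and look at the same two distances again, now as ring bonds, and at the energy that goes with them. Here at 97% of the stretch of the path in which the bonds change the electronic energy at B3LYP-D3(BJ)/def2-SVP in the gas phase is 51.2 kcal/mol below the complex of the two partners, with C7-C8 at 1.58 Å (bond order 0.98), C1-C3 at 1.83 Å (0.86).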